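Which groups sit on the reacting atoms? In `CC(C)(C)[N:9]=[N+:6]=[N-:2].COC(=O)C[C:7]#[CH:5]>>COC(=O)C[c:7]1[n:9](C(C)(C)C)[n:6][n:2][cH:5]1`, N9 carries a tert-butyl group and N2 stands at the free end of the azide, with N6 between them, while C5 carries a hydrogen and C7 carries a methylene joined to the ester group. Partner A is `CC(C)(C)[N:9]=[N+:6]=[N-:2]`, which bears N2, N6 and N9, and partner B is `[CH:5]#[C:7]CC(=O)OC`, which bears C5 and C7. As drawn, from left to right, this step is a 1,3-dipolar cycloaddition of an azide to an alkyne. Two bonds form, N9-C7 and N2-C5, and they give `COC(=O)Cc1cnnn1C(C)(C)C`.

What can be asked of the structures alone? The forecaster mistook N2 for the more nucleophilic end, which in an azide is the substituted nitrogen, here N9. It reasoned that the hydrogen-bearing C5 was the more accessible and more electrophilic carbon of the triple bond. N2-C5 should then be further along at the transition state. The forecaster expected the tert-butyl group on N9 to keep N9-C7 the longer contact. It guessed a length for each of the two contacts. For the barrier above the complex, the forecaster reasoned from uncatalysed cycloadditions of unactivated partners.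

All of that needs checking, and the geometry of the saddle point comes first. The optimised structure has lengths of 2.28 Å for N9-C7 and 2.03 Å for N2-C5 at the transition state. The forecast of 2.27 Å for N9-C7 was 0.01 Å too short, which counts as a hit. The forecast of 2.10 Å for N2-C5 was 0.07 Å too long, which counts as a hit. Now trace the same two contacts to the finished ring: the calculation has N9-C7 measuring 1.37 Å at the product end of the path and N2-C5 measuring 1.35 Å.

A distance alone cannot say how far a bond has come, so a second measure is needed. By bond order is meant the Wiberg bond order in the IAO basis, by charge the IAO charge, at B3LYP-D3(BJ)/def2-SVP. The saddle point has N9-C7 with a bond order of 0.26 at the transition state and N2-C5 with a bond order of 0.37. N9-C7 has made 20% of its change in bond order, and N2-C5 has made 27% of its change in bond order. The blind forecast that N2-C5 would be further along than N9-C7 at the transition state has the numbers leaning in its favour: they put N2-C5 ahead, though not by enough on every measure for a firm call.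

Where, then, does this structure lie between the two ends of the path? The two forming bonds have made 24% of their change in bond order on average at the transition state, and the transition state is early. Could an intermediate hide along the way? The path runs in one stage.

Only now is it fair to ask how high the climb is. The setting, unless another is named: electronic energy, ωB97M-V/def2-TZVP//B3LYP-D3(BJ)/def2-SVP, the gas phase, with a barrier measured from the complex of the two partners. The calculation gives a barrier of 26.6 kcal/mol above the complex of the two partners, in electronic energy at ωB97M-V/def2-TZVP//B3LYP-D3(BJ)/def2-SVP in the gas phase. The blind forecast of 27.5 kcal/mol for the barrier in electronic energy above the complex of the two partners at ωB97M-V/def2-TZVP//B3LYP-D3(BJ)/def2-SVP in the gas phase was 0.9 kcal/mol too high, which counts as a hit.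

What is that energy spent on? One part of the answer lies in bending each partner into shape. The electronic distortion energy of partner A at B3LYP-D3(BJ)/def2-SVP in the gas phase, 20.2 kcal/mol, is larger than that of partner B, 10.0 kcal/mol. Against this cost stands an electronic interaction energy of -17.8 kcal/mol between the two distorted partners at the transition state at B3LYP-D3(BJ)/def2-SVP in the gas phase.

One question remains: where does the step end? The path closes with a -65.4 kcal/mol reaction energy between the minima at the two ends of the path, in electronic energy at ωB97M-V/def2-TZVP//B3LYP-D3(BJ)/def2-SVP in the gas phase.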